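On seeing the two structures, the forecaster thought of a ring closure in which both new bonds would form in the same step. Drawn out, the reaction is `CC[C:2]#[N+:4][O-:7].O=C/[CH:5]=[CH:1]/c1ccco1>>CC[C:2]1=[N:4][O:7][C@H:1](c2ccco2)[C@H:5]1C=O`. To fix the names, partner A is `CC[C:2]#[N+:4][O-:7]`, which bears C2, N4 and O7, and partner B is `O=C/[CH:5]=[CH:1]/c1ccco1`, which bears C1 and C5. In the drawn structures C2-C5 forms and O7-C1 forms, and the ring of the product has five atoms.

What would somebody with only these drawings say about the saddle point? The forecaster reasoned that the aldehyde group should make C1 the electrophilic end of the double bond, so that the oxygen O7 would head for it. It reasoned that C2 would then pair with C5. The forecaster thought that the furan ring on C1 would soften this polarity, so that the two new bonds should differ only moderately in length. It expected the carbon-carbon contact to be the shorter of the two. The forecaster argued that turning two pi bonds into two sigma bonds should release much energy, so that the transition state should come early, with both contacts still long. For the barrier, the forecaster assumed that the complex of the two molecules would lie somewhat below the separated ones, and it expected additions of this kind to need no great climb from there.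

What has to be known before any of this can be weighed? To begin with, whether the stationary point is a saddle point at all: the optimised structure, with the aldehyde group s-trans to the reacting double bond and the reacting atoms in a ring of five, has a single imaginary frequency of 392i cm-1. Then, how long is the carbon-carbon contact there? The calculation finds C2-C5 measuring 2.12 Å at the transition state. On that distance, the forecast of 2.20 Å for C2-C5 is 0.08 Å longer than the calculated value and counts as a hit. And the contact between oxygen and carbon? The same geometry has O7-C1 measuring 2.30 Å. The forecast of 2.42 Å for O7-C1 is 0.12 Å longer than the calculated value and counts as a hit.

Lengths alone do not tell how much bonding is present, and a measure is needed: bond orders are Wiberg bond orders in the IAO basis and charges are IAO charges, at B3LYP-D3(BJ)/def2-SVP. By that measure the saddle point shows C2-C5 with a bond order of 0.33 at the transition state and O7-C1 with a bond order of 0.23. How far along the whole change is that? In the computed bond orders, the two forming bonds have made 30% of their change in bond order on average. As to where the saddle point lies on the path: the blind forecast that the transition state would be early holds: the transition state is early.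

What is left is the height, and a height needs a convention: what follows is electronic energy at ωB97M-V/def2-TZVP on geometries from B3LYP-D3(BJ)/def2-SVP in the gas phase wherever nothing else is named, with each barrier counted from the complex of the two partners. Where does the path end? The ring closure comes with a reaction energy of -32.3 kcal/mol in electronic energy between the minima at the two ends of the path at ωB97M-V/def2-TZVP//B3LYP-D3(BJ)/def2-SVP in the gas phase. How high is the climb? The computed path passes over a barrier of 17.5 kcal/mol in electronic energy above the complex of the two partners at ωB97M-V/def2-TZVP//B3LYP-D3(BJ)/def2-SVP in the gas phase. Against this number, the blind forecast of 13.5 kcal/mol for the barrier in electronic energy above the complex of the two partners at ωB97M-V/def2-TZVP//B3LYP-D3(BJ)/def2-SVP in the gas phase lies 4.0 kcal/mol under the calculated value.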